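`O=C/[CH:9]=[CH:8]/C(F)(F)F.FC(F)(F)[C:3](=[O:4])[O:7][OH:5]`

Start with what you can read off the drawing. The alkene carbon C9 carries the aldehyde group and its neighbour C8 carries the trifluoromethyl group, while the peracid `FC(F)(F)[C:3](=[O:4])[O:7][OH:5]` has O5 bonded to H5 and to O7, and O7 bonded to C3, which bears the carbonyl oxygen O4 and a second trifluoromethyl group. Here is the step as drawn: `O=C/[CH:9]=[CH:8]/C(F)(F)F.FC(F)(F)[C:3](=[O:4])[O:7][OH:5]>>O=C[C@@H:9]1[C@@H:8](C(F)(F)F)[O:5]1.FC(F)(F)[C:3]([OH:4])=[O:7]`. The step drawn here, read from left to right, is an epoxidation of an alkene by a peracid (the Prilezhaev reaction).

Which bonds have to change? Three bonds form: C9-O5, C8-O5 and H5-O4. Two bonds break: O5-H5 and O5-O7. C9-C8 and C3-O4 each drop to a single bond, and O7-C3 rises to a double bond.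

What would you say from the structures alone? The forecaster reasoned that the aldehyde group and the trifluoromethyl group would make the alkene a poor nucleophile toward O5. It reasoned that these groups should raise the barrier, while the trifluoromethyl group of the peracid should make O5 a better electrophile. The forecaster guessed a value for the barrier from that balance. The forecaster reasoned that O5-O7 would change before C8-O5, since O5 would have to become electrophilic enough before either alkene carbon could commit. The forecaster expected a late transition state, since a poor nucleophile would demand much bond reorganisation before the saddle. The forecaster expected the whole path to run in one stage.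

Now walk the path with me. Energies are given in electronic energy at B3LYP-D3(BJ)/def2-SVP in the gas phase, unless something else is named, and a barrier is counted from the complex of the two partners. By bond order is meant the Wiberg bond order in the IAO basis, by charge the IAO charge. Keep your eye on the bonds at O5: 27% into the stretch of the path in which the bonds change, the electronic energy at B3LYP-D3(BJ)/def2-SVP in the gas phase stands at 18.9 kcal/mol above the complex of the two partners; C9-O5 is 2.37 Å long (bond order 0.14), C8-O5 is 2.02 Å long (0.22), H5-O4 is 1.69 Å long (0.12), O5-H5 is 1.01 Å long (0.73), O5-O7 is 1.66 Å long (0.73).

Where does the transition state lie? The transition state lies at 42% of the stretch of the path in which the bonds change. The blind forecast that the transition state would be late does not hold: judged by how far the bond changes have come, the transition state is early.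

How high is that climb? The climb comes out as a barrier in electronic energy above the complex of the two partners at B3LYP-D3(BJ)/def2-SVP in the gas phase that comes to 22.0 kcal/mol. Beside it stands a barrier in electronic energy above the complex of the two partners at ωB97M-V/def2-TZVP//B3LYP-D3(BJ)/def2-SVP in the gas phase that comes to 31.9 kcal/mol. The blind forecast of 22.0 kcal/mol for the barrier in electronic energy above the complex of the two partners at B3LYP-D3(BJ)/def2-SVP in the gas phase was exactly right, which counts as a hit.

Do the bonds change together or one after the other? Along the path O5-O7 changes before C9-O5. For O5-O7 and C8-O5, the blind forecast that O5-O7 would change before C8-O5 along the path does not hold: along the path O5-O7 and C8-O5 change together.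

And where does H5 stand in all this? Along the path H5-O4 and O5-H5 change together, and along the path H5-O4 lags behind O5-O7.

Now turn to H5-O4 and O5-H5 once more: 49% into the stretch of the path in which the bonds change, the electronic energy at B3LYP-D3(BJ)/def2-SVP in the gas phase stands at 21.2 kcal/mol above the complex of the two partners; C9-O5 is 2.18 Å long (bond order 0.29), C8-O5 is 1.77 Å long (0.53), H5-O4 is 1.63 Å long (0.16), O5-H5 is 1.03 Å long (0.69), O5-O7 is 1.88 Å long (0.43). At 49% of that stretch the path is not yet at its end: the energy there lies 75.1 kcal/mol above the minimum at the product end of the path. The calculation gives a reaction energy in electronic energy between the minima at the two ends of the path at B3LYP-D3(BJ)/def2-SVP in the gas phase that comes to -53.9 kcal/mol. The blind forecast that the path would run in one stage holds: the path has a single stage.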